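I begin with what is drawn. The reactant is `[CH2:3]=[C:7]([NH2:1])[C:4](=C)[C:2](=O)O`. It has a four-carbon backbone with two terminal methylene groups. C4 bears the carboxyl group, whose carbon is C2. C7, bonded to C4, bears the amino group, whose nitrogen is N1. C3 is the methylene carbon double-bonded to C7.

Now the fork. Both channels share one event: C2-C4 breaks. What differs is the new partner of C2.

Channel 2 reads `C=[C:4]([C:2](=O)O)[C:7](=C)[NH2:1]>>O=[C:2](O)[NH2:1].C=[C:4]=[C:7]=C`. Here C2-N1 forms and C7-N1 breaks. The product side holds two molecules, `[NH2:1][C:2](=O)O` and `C=[C:4]=[C:7]=C`. The reacting atoms C2, C4, C7 and N1 make a ring of four.

Channel 1 reads `C=[C:4]([C:2](=O)O)[C:7](N)=[CH2:3]>>C=[C:4]=[C:7](N)[CH2:3][C:2](=O)O`. Here C2-C3 forms, C7-C3 drops to a single bond, and C4-C7 rises to a double bond. The product is one molecule, `C=[C:4]=[C:7](N)[CH2:3][C:2](=O)O`. Again a ring of four: C2, C4, C7 and C3.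

What would one expect from the structures alone? The forecaster reasoned that the nitrogen lone pair would push electron density onto C3. It reasoned that the carboxyl carbon would be an electrophilic partner for that carbon, so that the new contact in channel 1 should be a matched polar one. The forecaster thought that the product of channel 1 would keep the larger part of the reactant's bonding. For channel 2, the forecaster argued, mistakenly, that moving the nitrogen onto the carbonyl carbon would lack such a polar drive, when in fact the nitrogen, with its lone pair, is also a nucleophilic partner for that carbon. It reasoned that the cumulated triene would be a high-energy fragment, and that the transition state should carry much of that cost. The forecaster expected that channel 1 would have the lower barrier, with a clear gap.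

I go to the saddle points, channel 2 to begin with. The calculation gives 1.51 Å for C2-N1 and 1.80 Å for C2-C4 and 2.16 Å for C7-N1 at the transition state of channel 2. I need a measure of change for each bond: by bond order is meant the Wiberg bond order in the IAO basis, at B3LYP-D3(BJ)/def2-SVP on the data set's geometries. On the three bonds of channel 2: C2-N1 stands at 72% of its change in bond order at the transition state of channel 2, C2-C4 stands at 47% of its change in bond order, and C7-N1 stands at 74% of its change in bond order. On its position: the transition state of channel 2 is late.

Next, channel 1. The calculation gives 1.68 Å for C2-C3 and 1.69 Å for C2-C4 at the transition state of channel 1. On the two bonds to C2: C2-C3 stands at 79% of its change in bond order, and C2-C4 stands at 25% of its change in bond order. On its position: the transition state of channel 1 is central.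

Now I need energies, and a convention for them: what follows is electronic energy at B3LYP-D3/TZVP in the gas phase wherever nothing else is named, with each barrier counted from the reactant as the data set optimised it on its own. The energies are the RGD1 data set's own, at B3LYP-D3/TZVP; the set assigned each saddle point to its reaction with a trained classifier and reports no path followed from any of them at a DFT level; bond orders and charges are ours, at B3LYP-D3(BJ)/def2-SVP on the data set's geometries.

On which barrier lies where: the blind forecast that channel 1 would have the lower barrier holds: the barrier in electronic energy at B3LYP-D3/TZVP in the gas phase (above the reactant as the data set optimised it on its own) on channel 1, 66.0 kcal/mol, is lower than that on channel 2, 86.8 kcal/mol. The calculation finds that the barrier in electronic energy at B3LYP-D3/TZVP in the gas phase (above the reactant as the data set optimised it on its own) of channel 2 lies 20.8 kcal/mol above that of channel 1. On the size of that gap: the blind forecast of 15.0 kcal/mol for the gap by which channel 1 would lie below the other, both barriers taken in electronic energy at B3LYP-D3/TZVP in the gas phase (above the reactant as the data set optimised it on its own), came out 5.8 kcal/mol too small. The calculation's verdict on the fork is that channel 1 is favoured over channel 2, of the channels that the data set holds from this reactant.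

The two product sides come next. The calculation finds that the reaction energy in electronic energy at B3LYP-D3/TZVP in the gas phase (between the molecules of the two sides, each as the data set optimised it on its own) on channel 2, 38.6 kcal/mol, is higher than that on channel 1, 12.8 kcal/mol.

I finish with the bond that both channels share. In length, C2-C4 at the transition state of channel 2, 1.80 Å, is longer than that bond at the transition state of channel 1, 1.69 Å. How does the share of change in C2-C4 go with the barrier?

In this pair the lower barrier in electronic energy at B3LYP-D3/TZVP in the gas phase goes with the smaller share of its change in bond order that C2-C4 has made at the transition state.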